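`COC(=O)[c:8]1c(=O)o[cH:7][cH:6][cH:4]1.CC(=O)N[CH:2]=[CH2:3]`

In this case the ester group sits directly on C8, and the lactone carbonyl carbon is its neighbour in the ring. C7, the other reacting carbon of the ring, carries the ring oxygen, and C4 and C6 lie between the two. On the alkene, C2 bears the acetamido nitrogen, and C3 is a bare methylene end. The reaction as drawn is `COC(=O)[c:8]1c(=O)o[cH:7][cH:6][cH:4]1.CC(=O)N[CH:2]=[CH2:3]>>COC(=O)[C@@:8]12C(=O)O[C@@H:7]([CH:6]=[CH:4]1)[C@H:2](NC(C)=O)[CH2:3]2`. The step drawn here, read from left to right, is a Diels-Alder reaction of a 2-pyrone with an alkene. Two bonds form, C8-C3 and C7-C2. C3-C2 drops to a single bond, and C4-C6 rises to a double bond. C8-C4 and C6-C7 drop to single bonds. In the drawn product the lactone bridges C8 and C7.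

From these structures the forecaster reasoned that the ring oxygen and the lactone carbonyl should draw density out of the ring. It reasoned, mistakenly, that the ester on C8 should make that carbon a conjugate-acceptor site; the ester in fact makes C4 and C7 the acceptor sites. The forecaster thought that the nitrogen lone pair should push density onto C3, and that positive charge would build at C2. The forecaster expected C3 to reach for C8 on that assumed polarity. It expected C8-C3 to be well advanced at the transition state, while it expected C7-C2 to close afterward. The forecaster reasoned that no stable zwitterionic intermediate should form, so it expected a path in one stage. It concluded that the transition state should be central. The forecaster argued that the polarity, which its mistake about C8 led it to see as matched in this orientation, should lower the barrier, and that loss of the ring's conjugation should oppose that.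

In what comes next, barriers are counted from the complex of the two partners; unless something else is named they are given in electronic energy, in the gas phase, at B3LYP-D3(BJ)/def2-SVP. Bond orders are Wiberg bond orders in the IAO basis. The distances to follow are those from C8 to C3 and from C7 to C2. At 5% of the stretch of the path in which the bonds change the electronic energy at B3LYP-D3(BJ)/def2-SVP in the gas phase is 14.3 kcal/mol above the complex of the two partners, with C8-C3 at 2.58 Å (bond order 0.07), C7-C2 at 2.63 Å (0.05).

Where does the transition state lie? The transition state lies at 51% of the stretch of the path in which the bonds change. The blind forecast that the transition state would be central holds: judged by how far the bond changes have come at the transition state, 44% on average (under 40% early, over 60% late), the transition state is central; the per cent of the stretch says where it lies on the way, which is another measure.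

The calculation arrives at a barrier in electronic energy above the complex of the two partners at ωB97M-V/def2-TZVP//B3LYP-D3(BJ)/def2-SVP in the gas phase that comes to 29.9 kcal/mol. Beside it stands a barrier in electronic energy above the complex of the two partners at B3LYP-D3(BJ)/def2-SVP in the gas phase that comes to 28.8 kcal/mol. The blind forecast of 17.0 kcal/mol for the barrier in electronic energy above the complex of the two partners at B3LYP-D3(BJ)/def2-SVP in the gas phase came out 11.8 kcal/mol too low.

Do C8-C3 and C7-C2 change together or one after the other? The blind forecast that C8-C3 would change before C7-C2 along the path does not hold: along the path C8-C3 and C7-C2 change together. C8-C3 and C7-C2 are about equally far along at the transition state.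

How many stages does the path run in? The blind forecast that the path would run in one stage holds: the path runs in one stage.

The pairs C8-C3 and C7-C2 come up once more. At 97% of the stretch of the path in which the bonds change the electronic energy at B3LYP-D3(BJ)/def2-SVP in the gas phase is 0.5 kcal/mol below the complex of the two partners, with C8-C3 at 1.71 Å (bond order 0.88), C7-C2 at 1.66 Å (0.90). The point at 97% of that stretch is not the path's end: its energy stands 9.0 kcal/mol above the minimum at the product end of the path. The calculation gives a reaction energy of -9.5 kcal/mol in electronic energy between the minima at the two ends of the path at B3LYP-D3(BJ)/def2-SVP in the gas phase. B3LYP-D3(BJ)/def2-SVP puts this step's reaction energy too high: on the same geometries ωB97M-V/def2-TZVP gives -19.2 kcal/mol.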